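How high is the barrier of the step `Clc1ccc([C:9]([CH:10]=[C:6]=[O:8])=[O:7])cc1.[CH2:2]=[O:4]>>Clc1ccc([C:9]2=[CH:10][C:6](=[O:8])[O:4][CH2:2][O:7]2)cc1`, and on what does that number depend? C6 is the ketene carbon, double-bonded to O8 and to C10. C10 bears one hydrogen and links C6 to C9, which carries the carbonyl oxygen O7 and the chlorophenyl ring. In the partner, C2 bears two hydrogens and is double-bonded to O4. The new bonds are O7-C2 and C6-O4. C9-C10 rises to a double bond. O7-C9, C10-C6 and C2-O4 each drop to a single bond. The product `O=C1C=C(c2ccc(Cl)cc2)OCO1` holds a six-membered ring. The step drawn here, read from left to right, is a [4+2] cycloaddition of an alpha-oxoketene with a carbonyl compound to a 1,3-dioxin-4-one.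

The forecaster reasoned that the ketene carbon was strongly electrophilic and that the neighbouring carbonyl oxygen was a good nucleophile. The forecaster judged that formaldehyde would add at low cost with no substituents in the way. From these structures one would expect a barrier well below that of a carbon-only cycloaddition. For the far end of the path one would expect the relief of the cumulene to make the step clearly exothermic. The forecaster argued that the new double bond would stay conjugated to the aryl ring.

Now to the answer proper. Barriers are counted from the separated molecules; unless something else is named they are given in electronic energy, in the gas phase, at ωB97M-V/def2-TZVP//B3LYP-D3(BJ)/def2-SVP. The calculation finds a barrier of 3.0 kcal/mol in electronic energy above the separated molecules at ωB97M-V/def2-TZVP//B3LYP-D3(BJ)/def2-SVP in the gas phase. The blind forecast of 12.0 kcal/mol for the barrier in electronic energy above the separated molecules at ωB97M-V/def2-TZVP//B3LYP-D3(BJ)/def2-SVP in the gas phase lies 9.0 kcal/mol over the calculated value.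

The kind of energy comes next. Zero-point energy brings a barrier of 5.3 kcal/mol in electronic energy with zero-point energy above the separated molecules at ωB97M-V/def2-TZVP//B3LYP-D3(BJ)/def2-SVP in the gas phase. The enthalpy of activation is the difference in enthalpy between the saddle point and the starting molecules: electronic energy plus zero-point and thermal energy plus the pressure-volume term. For this step the answer is a barrier of 4.3 kcal/mol in enthalpy above the separated molecules at ωB97M-V/def2-TZVP//B3LYP-D3(BJ)/def2-SVP in the gas phase. Free energy then stands at a barrier of 16.8 kcal/mol in free energy (harmonic, 1 atm) above the separated molecules at ωB97M-V/def2-TZVP//B3LYP-D3(BJ)/def2-SVP in the gas phase. Treating the low modes after Grimme gives a barrier of 16.9 kcal/mol in free energy (low modes after Grimme, 1 atm) above the separated molecules at ωB97M-V/def2-TZVP//B3LYP-D3(BJ)/def2-SVP in the gas phase. The change of standard state yields a barrier of 15.0 kcal/mol in free energy (low modes after Grimme, 1 M) above the separated molecules at ωB97M-V/def2-TZVP//B3LYP-D3(BJ)/def2-SVP in the gas phase. Its harmonic counterpart is a barrier of 14.9 kcal/mol in free energy (harmonic, 1 M) above the separated molecules at ωB97M-V/def2-TZVP//B3LYP-D3(BJ)/def2-SVP in the gas phase.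

The zero of the count can move as well. The minimum at the reactant end of the path gives a barrier of 7.9 kcal/mol in electronic energy above the complex of the two partners at ωB97M-V/def2-TZVP//B3LYP-D3(BJ)/def2-SVP in the gas phase. The same zero yields a barrier of 10.8 kcal/mol in free energy (low modes after Grimme, 1 atm) above the complex of the two partners at ωB97M-V/def2-TZVP//B3LYP-D3(BJ)/def2-SVP in the gas phase. Counted from the complex of the two partners the barrier in electronic energy at B3LYP-D3(BJ)/def2-SVP in the gas phase is 6.7 kcal/mol higher than counted from the separated molecules. One caution: in a basis of this size each partner borrows the other's basis functions once the two are close, which lowers the complex and the transition state by a few kcal/mol against the separated molecules (basis-set superposition).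

What remains is where the step leads. The path ends with a reaction energy of -30.0 kcal/mol in electronic energy between the minima at the two ends of the path at B3LYP-D3(BJ)/def2-SVP in the gas phase. The step delivers a reaction energy of -30.0 kcal/mol in electronic energy between the minima at the two ends of the path at ωB97M-V/def2-TZVP//B3LYP-D3(BJ)/def2-SVP in the gas phase. The whole reaction shows a reaction energy of -34.9 kcal/mol in electronic energy between the separate, relaxed molecules of the two sides at ωB97M-V/def2-TZVP//B3LYP-D3(BJ)/def2-SVP in the gas phase. The blind forecast of -28.0 kcal/mol for the reaction energy in electronic energy between the separate, relaxed molecules of the two sides at ωB97M-V/def2-TZVP//B3LYP-D3(BJ)/def2-SVP in the gas phase lies 6.9 kcal/mol over the calculated value.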